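`CC(=O)c1ccc(-c2cc[c:4](-[c:6]3[n:9][o:8][c:3](=O)[o:2]3)s2)cc1`

The starting molecule carries a thiophene ring joined to a five-membered ring that holds a carbonyl group. One carbon beside the sulfur carries a phenyl ring with an acetyl group para to the thiophene. The other carbon beside the sulfur is C4, and it bears C6 of the five-membered ring. C6 is bound to N9 and O2, N9 is bound to O8, and C3, the carbonyl carbon, sits between O8 and O2.

The reaction as drawn is `CC(=O)c1ccc(-c2cc[c:4](-[c:6]3[n:9][o:8][c:3](=O)[o:2]3)s2)cc1>>CC(=O)c1ccc(-c2cc[c:4]([N:9]=[C:6]=[O:2])s2)cc1.O=[C:3]=[O:8]`.

The step drawn here, read from left to right, is a loss of carbon dioxide from a dioxazolone to an isocyanate (the Lossen type).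

In the drawing, C4-N9 forms, while C4-C6, N9-O8 and C3-O2 break. C6-O2 rises to a double bond, and so does O8-C3. How high is the saddle point between these structures, and what becomes of that height when the kind of energy, the level and the medium change?

The height needs a reference point. Unless the sentence names something else, read every energy as electronic energy at ωB97M-V/def2-TZVP on geometries from B3LYP-D3(BJ)/def2-SVP in the gas phase and every barrier as measured from the reactant at its lowest located minimum. For this step, the calculation finds a barrier of 44.1 kcal/mol at ωB97M-V/def2-TZVP//B3LYP-D3(BJ)/def2-SVP in the gas phase, in electronic energy, above the reactant at its lowest located minimum.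

What do the vibrations do to that height? Next comes a barrier of 41.1 kcal/mol at ωB97M-V/def2-TZVP//B3LYP-D3(BJ)/def2-SVP in the gas phase, in electronic energy with zero-point energy, above the reactant at its lowest located minimum. The step then shows a barrier of 41.8 kcal/mol at ωB97M-V/def2-TZVP//B3LYP-D3(BJ)/def2-SVP in the gas phase, in enthalpy, above the reactant at its lowest located minimum. Further on stands a barrier of 40.1 kcal/mol at ωB97M-V/def2-TZVP//B3LYP-D3(BJ)/def2-SVP in the gas phase, in free energy (harmonic, 1 atm), above the reactant at its lowest located minimum.

What of the soft vibrations? The treatment of low modes after Grimme places the entropy of each vibration between that of a harmonic oscillator and that of a free rotor, nearer the rotor the softer the vibration, and keeps zero-point energy and enthalpy harmonic. With it, the step has a barrier of 40.4 kcal/mol at ωB97M-V/def2-TZVP//B3LYP-D3(BJ)/def2-SVP in the gas phase, in free energy (low modes after Grimme, 1 atm), above the reactant at its lowest located minimum.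

And the standard state? Its change leads to a barrier of 40.1 kcal/mol at ωB97M-V/def2-TZVP//B3LYP-D3(BJ)/def2-SVP in the gas phase, in free energy (harmonic, 1 M), above the reactant at its lowest located minimum and to a barrier of 40.4 kcal/mol at ωB97M-V/def2-TZVP//B3LYP-D3(BJ)/def2-SVP in the gas phase, in free energy (low modes after Grimme, 1 M), above the reactant at its lowest located minimum.

What do other levels give on the same structures? On the geometries optimised at B3LYP-D3(BJ)/def2-SVP, the saddle point's and those of the minima on both sides, the barrier in electronic energy above the reactant at its lowest located minimum in the gas phase comes to 40.6 kcal/mol at B3LYP-D3(BJ)/def2-SVP, 39.8 kcal/mol at B3LYP/6-31G(d), 48.8 kcal/mol at M06-2X/def2-TZVP, 47.9 kcal/mol at PBE0-D3(BJ)/def2-SVP and 44.1 kcal/mol at ωB97M-V/def2-TZVP.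

How does each compare with the level that produced the geometries? With B3LYP-D3(BJ)/def2-SVP as the reference, B3LYP/6-31G(d)//B3LYP-D3(BJ)/def2-SVP moves the barrier, counted from the reactant at its lowest located minimum, by no more than 0.8 kcal/mol, in electronic energy in the gas phase: the two values count as about the same. Next, with B3LYP-D3(BJ)/def2-SVP as the reference, M06-2X/def2-TZVP//B3LYP-D3(BJ)/def2-SVP gives a barrier, counted from the reactant at its lowest located minimum, that is 8.2 kcal/mol higher, in electronic energy in the gas phase. Then, with B3LYP-D3(BJ)/def2-SVP as the reference, PBE0-D3(BJ)/def2-SVP//B3LYP-D3(BJ)/def2-SVP gives a barrier, counted from the reactant at its lowest located minimum, that is 7.3 kcal/mol higher, in electronic energy in the gas phase.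

Does a continuum around the molecule move the barrier? Going from the gas phase to a conductor-like polarizable continuum model of acetonitrile at B3LYP-D3(BJ)/def2-SVP, in electronic energy, moves the barrier, counted from the reactant at its lowest located minimum, by 0.7 kcal/mol: the two values count as about the same. With the second model of that solvent, going from the gas phase to the SMD (solvation model based on density) continuum model of acetonitrile at B3LYP-D3(BJ)/def2-SVP, in electronic energy, moves the barrier, counted from the reactant at its lowest located minimum, by 0.9 kcal/mol: the two values count as about the same. For the other solvent, going from the gas phase to a conductor-like polarizable continuum model of toluene at B3LYP-D3(BJ)/def2-SVP, in electronic energy, moves the barrier, counted from the reactant at its lowest located minimum, by 0.4 kcal/mol: the two values count as about the same. Its second model completes the set: going from the gas phase to the SMD (solvation model based on density) continuum model of toluene at B3LYP-D3(BJ)/def2-SVP, in electronic energy, moves the barrier, counted from the reactant at its lowest located minimum, by 0.5 kcal/mol: the two values count as about the same.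

Where does the step lead?

The path shows a reaction energy of -44.3 kcal/mol at B3LYP-D3(BJ)/def2-SVP in the gas phase, in electronic energy, between the minima at the two ends of the path.

The step has a reaction energy of -38.9 kcal/mol at ωB97M-V/def2-TZVP//B3LYP-D3(BJ)/def2-SVP in the gas phase, in electronic energy, between the minima at the two ends of the path.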